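Student: How high is the barrier when the formyl hydrogen of `O=Cc1ncno1` moves over to the ring nitrogen, and how near did a forecast from the structures alone come?

Tutor: Begin with what the forecaster could see, and what not. It had the two drawn structures, the list of bonds that change, the method and the medium. It had no energy, no distance and no bond order. The step, with its labels, is `O=[CH:8][c:1]1o[n:5][cH:9][n:6]1>>O=[C:8]=[C:1]1O[NH:5][CH:9]=[N:6]1`. H8 sits on the formyl carbon C8 in the reactant and on the ring nitrogen N5 in the product `O=[C:8]=[C:1]1[N:6]=[CH:9][NH:5]O1`. C8-H8 breaks and N5-H8 forms. C8 is joined to the ring carbon C1, C1 to the ring oxygen, and that oxygen to N5, so the reacting atoms close a ring of five atoms that includes the hydrogen.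

The forecaster reasoned that a ring of this size would force carbon, hydrogen and nitrogen into a bent arrangement. It expected a hydrogen transfer to want a linear one, and it expected the barrier to be high on that ground alone. The forecaster argued that the product would give up the stabilization of the heteroaromatic ring and would have to build a cumulated ketene unit. The forecaster concluded that the transition state should therefore lie late. It pictured the bond from carbon to hydrogen as largely broken there, and it expected the bond from nitrogen to hydrogen to be largely made. Its two guessed distances should be read with that image in mind.

Now to the calculation, geometry before energy. The saddle point shows N5-H8 at 1.44 Å and C8-H8 at 1.60 Å at the transition state. For comparison, the calculation gives a C8-H8 distance of 1.12 Å at the reactant end of the path and an N5-H8 distance of 1.02 Å at the product end of the path. The motion across the saddle point carries a single imaginary frequency of 1591i cm-1. As for the course of the hydrogen's passage, the path has a single stage, and along the path C8-H8 and N5-H8 change together.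

How far have the bonds changed at that point? A word on the measures used: the bond orders are of Wiberg's kind, in the IAO basis and the charges are IAO charges, at B3LYP-D3(BJ)/def2-SVP. By that count, N5-H8 stands at 53% of its change in bond order at the transition state, and C8-H8 stands at 60% of its change in bond order. The hydrogen itself carries 0.13 e on H8.

For the energies one convention applies: barriers are counted from the minimum at the reactant end of the path; unless something else is named they are given in electronic energy, in the gas phase, at M06-2X/def2-TZVP//B3LYP-D3(BJ)/def2-SVP. The calculation gives a barrier of 96.7 kcal/mol in electronic energy above the minimum at the reactant end of the path at M06-2X/def2-TZVP//B3LYP-D3(BJ)/def2-SVP in the gas phase. Across the whole step it gives a reaction energy of 44.0 kcal/mol in electronic energy between the minima at the two ends of the path at M06-2X/def2-TZVP//B3LYP-D3(BJ)/def2-SVP in the gas phase.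

That leaves the four guesses, one at a time. On the height of the climb, the blind forecast of 67.0 kcal/mol for the barrier in electronic energy above the minimum at the reactant end of the path at M06-2X/def2-TZVP//B3LYP-D3(BJ)/def2-SVP in the gas phase came out 29.7 kcal/mol too low. On where the saddle point lies along the path, the blind forecast that the transition state would be late does not hold: the saddle point is central. On the bond being made, the blind forecast of 1.34 Å for N5-H8 at the transition state came out 0.10 Å too short, which counts as a hit. On the bond being given up, the forecast of 1.42 Å for C8-H8 came out 0.18 Å too short.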